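For the step `CC[C:7]#[N+:3][O-:8].CN(C)[C:1]#[C:9]C>>CC[c:7]1[n:3][o:8][c:1](N(C)C)[c:9]1C`, how high is the barrier and what does the transition state look like?

The forecaster thought at once of the dimethylamino group on C1: its lone pair should push density onto the remote carbon C9. That would make C9 the nucleophilic end of the triple bond, and C1 would be its electrophilic end.

The drawing gives the rest of the frame. C7 carries an ethyl group and is triply bonded to N3, and N3 carries O8. As drawn, N3 bears the formal positive charge and O8 the formal negative charge. C1 and C9 are joined by a triple bond, and C9 carries a methyl group. Two bonds form, C7-C9 and O8-C1, and they close a ring of five atoms that runs through C7, N3, O8, C1 and C9 in that order.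

The step drawn here, read from left to right, is a 1,3-dipolar cycloaddition of a nitrile oxide to an alkyne. Partner A is `CC[C:7]#[N+:3][O-:8]`, which bears N3, C7 and O8, and partner B is `C[C:9]#[C:1]N(C)C`, which bears C1 and C9.

The forecaster judged C7 to be the electrophilic site of partner A and O8 to be its nucleophilic site. It reasoned that the main interaction should run from a donor orbital of partner B on C9 to an acceptor orbital of partner A on C7. It concluded that C7-C9 should form well ahead of O8-C1. The forecaster expected the O8-C1 separation at the transition state to be much longer than the C7-C9 separation. The forecaster pictured partner B as a strong donor, and it argued that the orbital gap should be small. It concluded that the barrier should be low. It reasoned that closing the ring should release a great deal of energy, and it expected a transition state early on the path with long forming bonds.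

Now to the calculation. The search for the saddle point ends at a structure with a single imaginary frequency of 379i cm-1, and the path runs in one stage. The forming ring is the place to start. The optimised structure has C7-C9 measuring 2.15 Å at the transition state; the forecast of 2.15 Å for C7-C9 came out exactly right, which counts as a hit. On the oxygen side of the ring the calculation has O8-C1 measuring 2.86 Å, and the forecast of 2.60 Å for O8-C1 came out 0.26 Å too short. The closed ring then has C7-C9 measuring 1.43 Å at the product end of the path and O8-C1 measuring 1.35 Å.

Next comes the height of the climb. What follows is free energy (harmonic, 1 M) at ωB97M-V/def2-TZVP on geometries from B3LYP-D3(BJ)/def2-SVP in the gas phase, with each barrier counted from the complex of the two partners, wherever nothing else is named. Level after level on the same structures (the saddle point and the minima on both sides, from B3LYP-D3(BJ)/def2-SVP), the barrier in free energy (harmonic, 1 M) above the complex of the two partners in the gas phase reads 18.8 kcal/mol at B3LYP-D3(BJ)/def2-SVP, 16.2 kcal/mol at B3LYP-D3(BJ)/6-31G(d), 18.6 kcal/mol at B3LYP-D3(BJ)/def2-TZVP, 19.4 kcal/mol at PBE0-D3(BJ)/def2-SVP and 22.4 kcal/mol at ωB97M-V/def2-TZVP. The blind forecast of 15.0 kcal/mol for the barrier in free energy (harmonic, 1 M) above the complex of the two partners at ωB97M-V/def2-TZVP//B3LYP-D3(BJ)/def2-SVP in the gas phase came out 7.4 kcal/mol too low. The whole step comes with a reaction energy of -73.3 kcal/mol at ωB97M-V/def2-TZVP//B3LYP-D3(BJ)/def2-SVP in the gas phase, in free energy (harmonic, 1 M), between the minima at the two ends of the path.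

The frontier orbitals of the two partners are the next thing to look at. Partner A has the HOMO of partner A at -6.8 eV at B3LYP-D3(BJ)/def2-SVP and the LUMO of partner A at 0.6 eV at B3LYP-D3(BJ)/def2-SVP. Partner B has the HOMO of partner B at -5.2 eV at B3LYP-D3(BJ)/def2-SVP and the LUMO of partner B at 1.5 eV at B3LYP-D3(BJ)/def2-SVP. Between the two molecules, the gap from the HOMO of partner A to the LUMO of partner B at B3LYP-D3(BJ)/def2-SVP, 8.3 eV, is larger than the gap from the HOMO of partner B to the LUMO of partner A at B3LYP-D3(BJ)/def2-SVP, 5.8 eV.

What remains is the electronic look of the transition state. Charges are IAO charges and bond orders are Wiberg bond orders in the IAO basis, at B3LYP-D3(BJ)/def2-SVP. Between the partners, partner B has given up 0.17 e of charge at the transition state, and partner A has taken up 0.17 e of charge at the transition state. Atom by atom, the four ring atoms that take part in the new bonds read as follows in pairs. C7 has 0.01 e on C7 at the reactant end of the path and then 0.02 e on C7 at the transition state. C9 has -0.16 e on C9 at the reactant end of the path and then -0.13 e on C9 at the transition state. O8 has -0.40 e on O8 at the reactant end of the path and then -0.43 e on O8 at the transition state. C1 has 0.02 e on C1 at the reactant end of the path and then 0.06 e on C1 at the transition state.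

The bonds already present in the partners appear in the saddle point as N3-O8 with a bond order of 1.35, C7-N3 with a bond order of 2.11 and C9-C1 with a bond order of 2.36. The new bonds appear as C7-C9 with a bond order of 0.31 and O8-C1 with a bond order of 0.10. Of the stretching of the two forming bonds in the imaginary mode, C7-C9 makes up 85%. Along the path O8-C1 lags behind C7-C9. The structure comes with a synchronicity of 0.53 at the transition state. C7-C9 stands at 25% of its change in bond order at the transition state, and O8-C1 stands at 9% of its change in bond order. On average the two forming bonds stand at 17% of their change in bond order. The blind forecast that the transition state would be early holds: this is an early transition state.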